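In `C[C:8]#[N+:6][C-:3](c1cccc(C#N)c1)[CH:2]=[CH2:5]>>C[C:8]1=[N:6][C:3](c2cccc(C#N)c2)=[CH:2][CH2:5]1`, three groups sit on or next to the reacting atoms: a methyl group on C8, a phenyl ring on C3 that carries a cyano group in the meta position, and a vinyl group on C3, whose carbons are C2 and C5. The step drawn here, read from left to right, is a 1,5-electrocyclisation of a C-vinyl nitrile ylide. The reactant `[CH2:5]=[CH:2][C-:3]([N+:6]#[C:8]C)c1cccc(C#N)c1` is drawn with an open chain of five atoms, C8, N6, C3, C2 and C5 in that order. C8 is joined to N6 by a triple bond, and N6 carries no substituent beyond its two chain neighbours. N6 bears a formal positive charge and C3 a formal negative charge. C3 has three neighbours: N6, C2 and the ipso carbon of the phenyl ring. C2 bears one hydrogen, and C5 is a terminal methylene end with two hydrogens. The chain ends are C8 and C5, and these two carbons are the ones that bond: C8-C5 forms, so a ring closes. It is the one bond that forms, and none breaks. C2-C5 drops to a single bond, C3-C2 rises to a double bond, and C8-N6, a triple bond in the reactant, is a double bond in the product. No hydrogen changes its atom, and the methyl group, the phenyl ring and its cyano group stay attached as they were. The product `C[C:8]1=[N:6][C:3](c2cccc(C#N)c2)=[CH:2][CH2:5]1` is a neutral five-membered ring of one nitrogen and four carbons, in which the methylene C5 now links C2 and C8. Geometries from B3LYP-D3(BJ)/def2-SVP; on them electronic energies in the gas phase, barriers from the reactant at its lowest located minimum. The barrier of this step: 11.5 kcal/mol at B3LYP-D3(BJ)/def2-SVP; 8.8 kcal/mol at ωB97M-V/def2-TZVP; the move, -2.7 kcal/mol. Of its class 39 steps are computed alike: for them that move has a median of -2.7 kcal/mol, and eight of ten lie between -3.3 kcal/mol and -2.3 kcal/mol: this step lies inside that span. In eight of ten or more of these steps the class's median, added to the barrier at B3LYP-D3(BJ)/def2-SVP, gave the barrier at ωB97M-V/def2-TZVP to within 0.6 kcal/mol: on a next step of the class computed alike allow for that much. For this step the sum is 8.8 kcal/mol and the barrier at ωB97M-V/def2-TZVP 8.8 kcal/mol: 0.0 kcal/mol apart, within the allowance; without the median added the miss is 2.7 kcal/mol; this step is one of the 39 steps counted.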